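The bonds to make and break stand in `C/[CH:2]=[C:6](/N)[C:4](C)(N)[NH:3]C>>C[CH:2]1[C:6](N)([NH:3]C)[C:4]1(C)N`: C4-C2 forms, N3-C6 forms and C4-N3 breaks. In this step, as in every member of its class, a carbon-carbon bond forms, a carbon-nitrogen bond forms, a carbon-nitrogen bond breaks and a carbon-carbon double bond becomes a single bond; the members are steps that start from one molecule, all from two public data sets and recomputed here. For the class it counts which bonds change and which of them share an atom, nothing else in the molecule; no member has more than 10 non-hydrogen atoms.

The starting material, `C/[CH:2]=[C:6](/N)[C:4](C)(N)[NH:3]C`, is an open chain with one carbon-carbon double bond, between C2 and C6. C2 carries a methyl group and one hydrogen. C6 carries a primary amino group and is bonded to C4. C4 has four neighbours: C6, a methyl group, a primary amino group and N3. N3 is the nitrogen of a methylamino group, with one hydrogen and one methyl group on it. C4 thus holds two nitrogens, and N3 is the one that has to leave it. C4-N3 breaks, and N3 moves over to C6, the neighbouring carbon of the double bond, where N3-C6 forms. C4 takes on C2 as a new partner as C4-C2 forms, and C6-C2 drops to a single bond. At the saddle point the reacting atoms form a ring of four atoms.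

What is new in the product, `C[NH:3][C:6]1(N)[CH:2](C)[C:4]1(C)N`, is a three-membered carbon ring made of C2, C4 and C6. C6 now bears two nitrogens, its primary amino group and N3; C4 is left with one nitrogen, its primary amino group, beside its methyl group; C2 bears its methyl group and its hydrogen.

The geometries come from B3LYP-D3(BJ)/def2-SVP; the barriers, electronic energies in the gas phase, count from the minimum at the reactant end of the path. +3.7 kcal/mol: by so much this step's barrier moves from B3LYP-D3(BJ)/def2-SVP, 62.0 kcal/mol, to ωB97M-V/def2-TZVP, 65.7 kcal/mol. Its class, 182 steps computed alike, has a median of -1.7 kcal/mol for that change, with eight of ten from -3.8 kcal/mol to +2.4 kcal/mol: this step lies over the upper end of that span. The class moves by -1.7 kcal/mol in the median, by less than its allowance; on a single step the median may help or not; the barrier at ωB97M-V/def2-TZVP of a next step computed alike is estimated by its barrier at B3LYP-D3(BJ)/def2-SVP with the class's median added, give or take 4.1 kcal/mol: it held in eight of ten or more of these steps. Left as it stands, this step's 62.0 kcal/mol at B3LYP-D3(BJ)/def2-SVP lies 3.7 kcal/mol from its barrier at ωB97M-V/def2-TZVP; once the median is added the distance is 5.4 kcal/mol (the sum: 60.3 kcal/mol): outside the allowance; for this one step adding the median widens the miss. This step is one of the 182 steps counted.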